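Read the groups on the reacting atoms straight off the drawing: `CC(C)/[CH:2]=[S+:3]/[O-:4].C[C:6](C)=[CH:8]CC#N>>CC(C)[C@H:2]1[S:3][O:4][C:6](C)(C)[C@H:8]1CC#N`. C2 carries an isopropyl group and one hydrogen, and it is double-bonded to S3, the atom with the positive charge. S3 holds O4, the atom with the negative charge. In the other partner, C6 carries two methyl groups, C8 carries one hydrogen and a cyanomethyl arm, and these two carbons share the double bond. The step drawn here, read from left to right, is a 1,3-dipolar cycloaddition of a sulfine (a thiocarbonyl oxide) to an alkene. Two bonds form, C2-C8 and O4-C6, and the product is a five-membered ring made of C2, S3, O4, C6 and C8. C2-S3 drops to a single bond, and C8-C6 drops to a single bond as well. In the product, O4 sits on the carbon with the two methyl groups, and C2 is joined to the carbon with the cyanomethyl arm.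

How high is the climb to the saddle point between these structures? And which figure should a chemist quote for it, given that one saddle point can be described by several kinds of energy? The saddle point stays the same throughout, and the bookkeeping is what changes. For the starting figure, barriers are counted from the separated molecules; unless something else is named they are given in electronic energy, in the gas phase, at ωB97M-V/def2-TZVP//B3LYP-D3(BJ)/def2-SVP. The bare electronic number is a barrier in electronic energy above the separated molecules at ωB97M-V/def2-TZVP//B3LYP-D3(BJ)/def2-SVP in the gas phase that comes to 16.9 kcal/mol.

What does zero-point energy do to that figure? With it included, the calculation has a barrier in electronic energy with zero-point energy above the separated molecules at ωB97M-V/def2-TZVP//B3LYP-D3(BJ)/def2-SVP in the gas phase that comes to 18.3 kcal/mol. Going from electronic energy to electronic energy with zero-point energy at B3LYP-D3(BJ)/def2-SVP in the gas phase raises the barrier, counted from the separated molecules, by 1.4 kcal/mol. Enthalpy is the next kind to look at. It brings a barrier in enthalpy above the separated molecules at ωB97M-V/def2-TZVP//B3LYP-D3(BJ)/def2-SVP in the gas phase that comes to 17.6 kcal/mol. Going from electronic energy to enthalpy at B3LYP-D3(BJ)/def2-SVP in the gas phase moves the barrier, counted from the separated molecules, by 0.7 kcal/mol, which counts as about the same.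

What happens on the move to free energy? The harmonic treatment brings a barrier in free energy (harmonic, 1 atm) above the separated molecules at ωB97M-V/def2-TZVP//B3LYP-D3(BJ)/def2-SVP in the gas phase that comes to 32.6 kcal/mol. Going from electronic energy to free energy (harmonic, 1 atm) at B3LYP-D3(BJ)/def2-SVP in the gas phase raises the barrier, counted from the separated molecules, by 15.7 kcal/mol. Does the handling of the low modes matter? Grimme's handling of them leads to a barrier in free energy (low modes after Grimme, 1 atm) above the separated molecules at ωB97M-V/def2-TZVP//B3LYP-D3(BJ)/def2-SVP in the gas phase that comes to 32.8 kcal/mol.

One choice remains, the standard state. A standard state is the agreed concentration of each dissolved species to which a free energy refers, and it is given on the molar scale. On that molar basis, the harmonic figure is a barrier in free energy (harmonic, 1 M) above the separated molecules at ωB97M-V/def2-TZVP//B3LYP-D3(BJ)/def2-SVP in the gas phase that comes to 30.7 kcal/mol. The figure with Grimme's low modes on that basis is a barrier in free energy (low modes after Grimme, 1 M) above the separated molecules at ωB97M-V/def2-TZVP//B3LYP-D3(BJ)/def2-SVP in the gas phase that comes to 30.9 kcal/mol.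

Where does the step lead? The calculation shows a reaction energy of -29.5 kcal/mol in electronic energy between the minima at the two ends of the path at B3LYP-D3(BJ)/def2-SVP in the gas phase. The step has a reaction energy of -27.1 kcal/mol in electronic energy between the minima at the two ends of the path at ωB97M-V/def2-TZVP//B3LYP-D3(BJ)/def2-SVP in the gas phase.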